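Start with what the drawing demands in `Cc1ccc[c:2](=[O:7])[nH:1]1.[OH2:9]>>Cc1ccc[c:2]([OH:7])[n:1]1.[OH2:9]`: H1-N1 and O9-H9 have to break, and H1-O9 and O7-H9 have to form. As drawn, from left to right, this step is a tautomerisation by a 1,3-proton shift over one relay molecule. Partner A is `Cc1ccc[c:2](=[O:7])[nH:1]1`, which bears N1, C2, O7 and H1, and partner B is `[OH2:9]`, which bears H9 and O9.

Before asking anything, look at where the atoms sit. N1 and O7 are both attached to C2, so the nitrogen that gives up its hydrogen and the oxygen that receives one are separated by a single carbon. The ring of partner A has six atoms. A methyl group stands on the other ring neighbour of N1. On the product side C2-O7 drops to a single bond. O9 gives away H9 and takes on H1, so partner B comes out as the same molecule carrying a different hydrogen.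

Three things are open. Do the two hydrogens move in one event or in separate events? How far has each bond come at the saddle point? And what does the passage cost?

The optimised saddle point has a single imaginary frequency of 1050i cm-1, with lengths of 1.33 Å for H1-O9 and 1.08 Å for O7-H9 and 1.20 Å for H1-N1 and 1.41 Å for O9-H9 at the transition state. How far has each bond come? That takes a scale. Charges are IAO charges and bond orders are Wiberg bond orders in the IAO basis, at B3LYP-D3(BJ)/ma-def2-SVP (with p functions on hydrogen). On that scale, O7-H9 stands at 72% of its change in bond order at the transition state, and O9-H9 stands at 70% of its change in bond order. For the other hydrogen, H1-O9 stands at 43% of its change in bond order, and H1-N1 stands at 41% of its change in bond order. Does the calculation separate these pairs? O7-H9 is further along than H1-O9 at the transition state, and at the transition state, O9-H9 is further along than H1-N1. Do the two bonds of H9 move as a pair? Along the path O7-H9 and O9-H9 change together.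

Where does the saddle point lie between the two ends? The four forming and breaking bonds have made 57% of their change in bond order on average at the transition state, and this is a central transition state. Is anything hiding along the way, some stop between reactant and product? The path has a single stage.

Which partner gives electrons? Partner A has given up 0.16 e of charge at the transition state, and partner B has taken up 0.16 e of charge at the transition state.

Now the price has to be named, and that takes a convention: energies are given in electronic energy at ωB97M-V/def2-TZVP//B3LYP-D3(BJ)/ma-def2-SVP (with p functions on hydrogen) in a conductor-like polarizable continuum model of water and a barrier is counted from the complex of the two partners, unless something else is named; the geometries were optimised in that medium too. What does bending each partner into shape take? Here the electronic distortion energy of partner A at B3LYP-D3(BJ)/ma-def2-SVP (with p functions on hydrogen) in a conductor-like polarizable continuum model of water, 17.3 kcal/mol, is smaller than that of partner B, 51.4 kcal/mol. Set against that bill stands an electronic interaction energy of -59.4 kcal/mol between the two distorted partners at the transition state at B3LYP-D3(BJ)/ma-def2-SVP (with p functions on hydrogen) in a conductor-like polarizable continuum model of water.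

How high is the barrier, and does the answer hang on a single functional? Keeping the structures of the saddle point and of the minima on both sides as B3LYP-D3(BJ)/ma-def2-SVP (with p functions on hydrogen) gave them, the barrier in electronic energy above the complex of the two partners in a conductor-like polarizable continuum model of water is 15.5 kcal/mol at B3LYP-D3(BJ)/ma-def2-SVP (with p functions on hydrogen), 15.3 kcal/mol at M06-2X/def2-TZVP, 14.7 kcal/mol at PBE0-D3(BJ)/def2-TZVP, 17.7 kcal/mol at ωB97X-D/def2-TZVP and 16.6 kcal/mol at ωB97M-V/def2-TZVP. One question remains: where does the step end? The calculation arrives at a reaction energy of 4.2 kcal/mol at ωB97M-V/def2-TZVP//B3LYP-D3(BJ)/ma-def2-SVP (with p functions on hydrogen) in a conductor-like polarizable continuum model of water, in electronic energy, between the minima at the two ends of the path.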